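Note to self: groups at the reacting atoms. The nitrone `CC[N+:6](=[CH2:4])[O-:1]` has an ethyl group on N6, and N6 also carries O1 and the methylene carbon C4. The imine `C[N:8]=[CH2:5]` has a methyl group on N8, which is double-bonded to the methylene carbon C5. The product is `CC[N:6]1[CH2:4][CH2:5][N:8](C)[O:1]1`. The step drawn here, read from left to right, is a 1,3-dipolar cycloaddition of a nitrone to an imine. This way round is one of two ways in which these two partners could add; calculation alone does not settle which way such partners take in an experiment. Two bonds form: C4-C5 joins the two methylene carbons, and O1-N8 joins the nitrone oxygen to the imine nitrogen. C4-N6 drops to a single bond, and C5-N8 drops to a single bond. In the nitrone, N6 bears the formal plus charge and O1 the formal minus; the product has no formal charges. Its ring has five atoms, with O1 bonded to both N6 and N8. Nothing was optimised in a solvent model: the gas-phase geometries are kept, and the energy in such a model is computed on them as they are; all barriers rest on electronic energies from B3LYP-D3(BJ)/def2-SVP; as its zero a barrier has the separated molecules. For this step the calculation gives a barrier of 18.6 kcal/mol in the gas phase and of 18.9 kcal/mol in a conductor-like polarizable continuum model of toluene, and the shift is +0.3 kcal/mol. With 63 steps of this class counted, the median shift of the barrier is +1.9 kcal/mol; eight of ten lie between +1.2 kcal/mol and +2.5 kcal/mol; this step, itself not counted, lies below that span; most steps with a note of their own were left out of such counts, and so was this one. If a further step of this class is in question, the estimate of the barrier in the conductor-like model of toluene is the value in the gas phase plus 1.9 kcal/mol, in most cases within 0.7 kcal/mol, the farthest that the span runs from its median; that margin is on the change of medium alone. Taking this step as the case, 18.6 kcal/mol plus 1.9 kcal/mol is 20.5 kcal/mol; in the conductor-like model of toluene the calculation finds 18.9 kcal/mol, a distance of 1.6 kcal/mol, outside the margin; with nothing added the gap would be 0.3 kcal/mol: on this step the rule does worse than leaving the barrier as it is.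

How often such an estimate holds was counted on some computed cases of the class; for further cases it may hold less often.

The path computed for this step runs through the endo saddle point, though the exo one is lower in energy.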